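At the reactant end of the path, before any bond has started to change, the molecule is `c1ccc(Oc2cc[c:1]([N:2]=[N+:4]=[N-:8])[n:9]c2)cc1`, and the step as drawn is `c1ccc(Oc2cc[c:1]([N:2]=[N+:4]=[N-:8])[n:9]c2)cc1>>c1ccc(Oc2cc[c:1]3[n:2][n:4][n:8][n:9]3c2)cc1`.

As drawn, from left to right, this step is an azide-tetrazole ring closure.

What does the reactant hold? It is one neutral molecule built on a pyridine ring, a ring of six members. N9 is the nitrogen of that ring, and C1 is the ring carbon beside it. C1 carries an azide group, a chain of three nitrogens joined to C1 through N2, with N4 in the middle and N8 at the end. As drawn, N4 bears a formal positive charge and N8 a formal negative one.

Which atoms meet? The two that meet are N8, the end of the azide chain, and N9, the ring nitrogen. Three atoms lie between them along the bonds: N4, N2 and C1. N9-N8 is the new bond, so a ring closes. The step forms this one bond and, as drawn, breaks none.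

What happens to the bonds of the chain? C1-N2, a single bond at the reactant end, lies in the new ring in the product and gains double-bond character. N2-N4 and N4-N8, drawn as double bonds at the reactant end, also become bonds of the new ring.

What is the product? It is `c1ccc(Oc2ccc3nnnn3c2)cc1`, a molecule of two fused rings. One ring has five members, four nitrogens and one carbon, and the other is the original ring of six members. The two rings share one bond, and the formal charges of the azide group are gone from the drawing.

What stands at the reacting atoms? C1 has three neighbours: N2, N9 and a ring carbon bearing a hydrogen. N9 has two neighbours at the reactant end, C1 and another ring carbon bearing a hydrogen, and it carries no substituent. N8 has N4 as its one neighbour.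

Where is the other group of the molecule? A phenoxy group sits on the ring carbon three ring bonds from C1 in either direction, and that carbon is the neighbour of the hydrogen-bearing carbon beside N9. Its oxygen joins the pyridine ring to a phenyl ring.

How far a bond has come means the share that it has made of its change in Wiberg bond order between the path's two ends; energies are electronic, at B3LYP-D3(BJ)/def2-SVP, in the gas phase, counted from the minimum at the reactant end of the path. The step has a barrier of 21.2 kcal/mol and a reaction energy of +1.5 kcal/mol. The saddle point has N9-N8 at 1.97 Å (bond order 0.46). At the saddle point the forming bond has come 37% of its way; its class, 382 steps computed alike, has a median of 36%, with eight of ten from 23% to 39%: this step lies inside that span. Up to a reaction energy of +0.9 kcal/mol, their median, these steps make up the half with the lower reaction energies, with saddle points at a median of 25%; the other half at 38%: in this class the bonds have come less far at the saddle points of the steps with the lower reaction energies; this step is of the half with the higher reaction energies. Beside two other classes computed alike, from the most downhill on, each with its median reaction energy and the median of how far the bonds have come at its saddle points: an epoxidation of an alkene by a peracid (the Prilezhaev reaction), 120 steps: -52.6 kcal/mol, 28%; a transfer of two hydrogens from formic acid to a carbonyl group, drawn as one step, 66 steps: -17.7 kcal/mol, 42%; this step's class, 382 steps: +0.9 kcal/mol, 36%. With the geometries unchanged, a better level, ωB97M-V/def2-TZVP, gives this step a reaction energy of -4.8 kcal/mol. In electronic energy the step is therefore downhill, not uphill. At ωB97M-V/def2-TZVP the median reaction energy for this step's class would be about -5 kcal/mol in place of +0.9 kcal/mol, so over half of the steps counted for it are downhill, not uphill.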